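`C[Se@@:7](=[O:3])[C:8](C)(C)[CH:6](CC#N)CC#N`

Which hydrogen does the oxygen on selenium take from this molecule, a methyl hydrogen or the methine hydrogen?

Start with the structure as drawn, `C[Se@:7](=[O:3])[C:8](C)(C(CC#N)CC#N)[CH3:4]`. Se7 carries O3, a methyl group and C8. C8 in turn carries two methyl groups, and one of these is C4 with its hydrogen H4. The third carbon on C8 is the methine carbon, labelled C6 on the other path. It bears one hydrogen, H6, and two cyanomethyl groups.

That gives a fork. The methyl hydrogen path is drawn `C[Se@:7](=[O:3])[C:8](C)(C(CC#N)CC#N)[CH3:4]>>C[Se:7][OH:3].C[C:8](C(CC#N)CC#N)=[CH2:4]`. Here H4-O3 forms, while H4-C4 and C8-Se7 break. C4-C8 rises to a double bond and Se7-O3 drops to a single bond. The methine hydrogen path is drawn `C[Se@@:7](=[O:3])[C:8](C)(C)[CH:6](CC#N)CC#N>>C[Se:7][OH:3].C[C:8](C)=[C:6](CC#N)CC#N`. There H6-O3 forms, while H6-C6 and C8-Se7 break. C6-C8 rises to a double bond and Se7-O3 drops to a single bond. The reactants drawn for the two paths are mirror images, but the hand at selenium is arbitrary, and either enantiomer can take either path. Each path gives `C[Se]O`, and the alkene is `C=C(C)C(CC#N)CC#N` on the methyl hydrogen path and `CC(C)=C(CC#N)CC#N` on the methine hydrogen path. At the transition state of each path the reacting atoms form a ring of five atoms.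

The forecaster reasoned that the cyanomethyl groups on C6 would have to eclipse the methyl groups on C8. The forecaster expected this eclipsing to cost energy at the transition state. The forecaster reasoned that a methyl group would rotate freely into place and put only hydrogens in the eclipsed positions. The forecaster thought that the tertiary site would carry a small electronic advantage, but it judged that the eclipsing would outweigh it. The forecaster expected that the methyl hydrogen path would have the lower barrier, and it guessed a definite gap.

Energies are given in electronic energy at ωB97M-V/def2-TZVP//B3LYP-D3(BJ)/def2-SVP in the gas phase and a barrier is counted from the reactant at its lowest located minimum, unless something else is named. The blind forecast that the methyl hydrogen path would have the lower barrier does not hold: the barrier in electronic energy above the reactant at its lowest located minimum at ωB97M-V/def2-TZVP//B3LYP-D3(BJ)/def2-SVP in the gas phase on the methyl hydrogen path, 22.9 kcal/mol, is higher than that on the methine hydrogen path, 21.7 kcal/mol. On the size of the gap, the blind forecast of 2.5 kcal/mol for the gap by which the methyl hydrogen path would lie below the other, both barriers taken in electronic energy above the reactant at its lowest located minimum at ωB97M-V/def2-TZVP//B3LYP-D3(BJ)/def2-SVP in the gas phase, came out 3.7 kcal/mol too large.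

Now each path in turn, with the methyl hydrogen path first. The optimised structure has 1.31 Å for H4-O3 and 1.30 Å for H4-C4 and 2.61 Å for C8-Se7 at the transition state of the methyl hydrogen path. To follow how far each bond has come, note that by bond order is meant the Wiberg bond order in the IAO basis, at B3LYP-D3(BJ)/def2-SVP. Here H4-O3 has made 44% of its change in bond order at the transition state of the methyl hydrogen path, and H4-C4 has made 46% of its change in bond order. C8-Se7 has made 48% of its change in bond order. H4-C4 and H4-O3 are about equally far along at the transition state of the methyl hydrogen path.

Turn to the methine hydrogen path. Its geometry has 1.29 Å for H6-O3 and 1.31 Å for H6-C6 and 2.54 Å for C8-Se7 at the transition state of the methine hydrogen path. There H6-O3 has made 44% of its change in bond order, and H6-C6 has made 45% of its change in bond order. C8-Se7 has made 43% of its change in bond order. At the transition state of the methine hydrogen path, H6-C6 and H6-O3 are about equally far along. Seen side by side, the transition state is central in both paths.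

Now set the two barriers against each other: the barrier in electronic energy above the reactant at its lowest located minimum at ωB97M-V/def2-TZVP//B3LYP-D3(BJ)/def2-SVP in the gas phase of the methyl hydrogen path lies 1.2 kcal/mol above that of the methine hydrogen path. In the calculation, the methine hydrogen path is favoured over the methyl hydrogen path, of the paths computed. There is a second pair of barriers to set beside these: the barrier in electronic energy above the reactant at its lowest located minimum at B3LYP-D3(BJ)/def2-SVP in the gas phase on the methyl hydrogen path, 14.3 kcal/mol, is higher than that on the methine hydrogen path, 12.5 kcal/mol. At the product end, the reaction energy in electronic energy between the separate, relaxed molecules of the two sides at ωB97M-V/def2-TZVP//B3LYP-D3(BJ)/def2-SVP in the gas phase on the methine hydrogen path, -0.5 kcal/mol, and that on the methyl hydrogen path, -0.7 kcal/mol, are about the same.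

The breaking bond on selenium can be compared directly: C8-Se7 at the transition state of the methine hydrogen path, 2.54 Å, is shorter than that bond at the transition state of the methyl hydrogen path, 2.61 Å. Does the C8-Se7 distance at the transition state go along with the barrier here?

In this pair the lower barrier in electronic energy above the reactant at its lowest located minimum at ωB97M-V/def2-TZVP//B3LYP-D3(BJ)/def2-SVP in the gas phase goes with the shorter C8-Se7 distance at the transition state.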